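In `C[C:8](C)([CH:5]=O)[CH2:6][CH2:3]O>>C[C:8](C)=[CH2:6].O=[CH:5][CH2:3]O`, C3-C5 forms, C8-C5 breaks and C3-C6 breaks. Sorted by what happens to the bonds, this step stands with steps that start from one molecule, from two public data sets, recomputed at one level, in which likewise a carbon-carbon bond forms, two carbon-carbon bonds break and a carbon-carbon single bond becomes a double bond. Membership goes by the changing bonds and by which of them share an atom, not by what else the molecule bears; the largest member has 10 non-hydrogen atoms.

What is the starting molecule? It is `CC(C)(C=O)CCO`, an open chain that is an aldehyde at one end and a primary alcohol at the other.

What sits at the reacting atoms? C8 is a quaternary carbon: it bears two methyl groups, the formyl carbon C5 and the methylene carbon C6. C6 is joined to a second methylene carbon, C3, and C3 bears the hydroxyl group. C5 bears one hydrogen and its doubly bonded oxygen.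

Which bond is left to account for? C8-C6 rises to a double bond.

What comes out of the step? Two molecules, `[CH2:6]=[C:8](C)C` and `O=[CH:5][CH2:3]O`. In the alkene, C8 now bears its two methyl groups and is doubly bonded to C6, a methylene end. In the other product, C3 now bears the hydroxyl group and the formyl carbon C5.

Which atoms take part at the saddle point? There C3, C5, C6 and C8 form a ring of four atoms.

In this class one molecule passes through the saddle point; level, geometries and harmonic frequencies: B3LYP-D3(BJ)/def2-SVP, gas phase; both barriers count from the minimum at the reactant end of the path. No vibration is ever at rest; what all of them keep at absolute zero is the zero-point energy, and its change enters the barrier. -2.7 kcal/mol: that is the correction of this step, whose barrier is 85.8 kcal/mol in electronic energy and 83.1 kcal/mol with zero-point energy. Counted over 406 of the class's steps, the correction has a median of -2.8 kcal/mol; the middle four fifths reach from -3.8 kcal/mol to -2.0 kcal/mol; the step told here lies inside that range. On a further step of the class take 2.8 kcal/mol off the electronic barrier and keep a margin of 1.0 kcal/mol: that held in at least four of five counted steps. 85.8 kcal/mol less 2.8 kcal/mol leaves 83.0 kcal/mol; computed: 83.1 kcal/mol; the gap, 0.1 kcal/mol, lies inside the margin.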